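The molecule is `CC(C)c1c[cH:5][c:3](-[c:9]2[cH:4]ccc[c:7]2[O:1]C(C)C)[n:10]1[CH2:2]C[C@@H]1C[C@@H](O)CC(=O)O1`. Start at the far end, at the six-membered lactone ring, which carries a hydroxyl group. One ring carbon of the lactone, bonded to the ring oxygen, holds a chain of two methylene carbons, and the first of these from the nitrogen bears H2. That chain runs to N10 of a five-membered pyrrole ring. Going round the pyrrole from N10, one neighbour carries an isopropyl group, and the path continues through an unlabelled ring carbon to C5 and on to C3. C3 is bonded to C9 of a benzene ring, which carries an isopropoxy group. The moving part is the single bond C9-C3 between the two rings. The step is a biaryl-type turn through the plane. Of the four atoms beside the axis, C7 bears an ether oxygen, C4 bears a hydrogen, N10 bears a methylene carbon and C5 bears a hydrogen. The neural network potential OrbMol v2 provided both energies and geometries.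

The forecaster reasoned that the rings would start well twisted, because the chain on N10 and O1 could not both sit near the plane while conjugation pulled only weakly toward flatness. The five-membered ring splayed its substituents outward, easing the crowding relative to a true biphenyl, and on that ground the forecaster judged that the twist need not reach perpendicular. In the flat form the forecaster placed O1 against H5, a tight contact thought mildly favourable, with the oxygen accepting a weak attraction from that hydrogen. The main cost was taken to be H4 pressing into methylene hydrogens such as H2, though the methylene could bend away and its chain could swing perpendicular to the pyrrole. The isopropoxy group was pictured with its alkyl part pointing away from the pyrrole, roughly in the benzene plane, while the ring bond stretched and the angles opened a little. The far isopropyl group and the lactone were given no direct part. Regained conjugation was thought to offset some of the strain, and the forecaster settled on a moderate barrier.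

In the flat form C7 lines up with C5, and C4 with N10. The passage with C7 facing N10 was not computed. How do the rings stand to one another along the path? The twist of one ring against the other is about 85° before the turn, 1° at the saddle and about 65° after the turn. On the twist at the start the forecaster gave 60°, which is about 25° too narrow. The potential mimics ωB97M-V in def2-TZVPD. The torsion C7-C9-C3-N10 is -179° in the transition structure. Which contacts frame the saddle point? On the edge where C7 faces C5, the closest contact at the transition state is O1···H5 at 2.09 Å. At the saddle point, where C4 meets N10, H4···H2 is down to 1.75 Å. What happens at the axis itself? At the transition state C9-C3 stands at 1.49 Å; it is 1.48 Å before the turn and 1.48 Å after the turn. The angle C7-C9-C3 passes from 122° before the turn to 121° at the transition state and to 120° after the turn. What does the turn cost? The zero is the starting form, with gas-phase electronic energy, except where stated. The path passes over a saddle point 9.4 kcal/mol above the start in electronic energy. One initial conformer lies behind the barrier. The step ends 3.2 kcal/mol above its start in electronic energy. The profile also gives 6.2 kcal/mol in electronic energy for the reverse step and a barrier of 10.8 kcal/mol in free energy at 298 K, low modes treated after Grimme. The free energy of the step at 298 K comes to 2.8 kcal/mol. The guess for the barrier in electronic energy, 6.5 kcal/mol, turned out 2.9 kcal/mol too low.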